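Across `O=[C:2]=[C:1](Cl)Cl.[CH:5]#[CH:3]>>O=[C:2]1[C:1](Cl)(Cl)[CH:3]=[CH:5]1` the bonds that have to be made are C1-C3 and C2-C5. Nothing has to be broken outright: the drawing marks no pair of atoms that comes apart. Two bonds change their order: C1-C2 drops to a single bond, and C5-C3 drops to a double bond. The step drawn here, read from left to right, is a [2+2] cycloaddition of a ketene with an alkyne to a cyclobutenone.

One molecule, `O=[C:2]=[C:1](Cl)Cl`, is dichloroketene, a chain of three heavy atoms, oxygen, C2 and C1, joined by two consecutive double bonds. C2 carries the oxygen and has C1 as its one carbon neighbour. C1 carries two chlorine atoms. The oxygen stays doubly bonded to C2 on both sides of the arrow, and both chlorine atoms stay on C1. The other molecule, `[CH:5]#[CH:3]`, is ethyne, with C3 and C5 linked by a triple bond and each bearing one hydrogen and no substituent. The two ends of ethyne are alike as drawn, so C3 and C5 differ by their labels alone. The labels fix the pairing of ends: C1, the carbon with the chlorine atoms, meets C3, and C2, the carbon with the oxygen, meets C5.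

Neither reactant contains a ring, and no structure carries a formal charge. The product, `O=[C:2]1[C:1](Cl)(Cl)[CH:3]=[CH:5]1`, holds every atom of both reactants and has a new four-membered ring of C1, C2, C5 and C3. In that ring C2 is a ketone carbon, C1 has four single bonds, two of them to chlorine, and C3 and C5 are the alkene carbons, each with its hydrogen.

Counted from the separated molecules: electronic energies, gas phase, geometries from B3LYP-D3(BJ)/def2-SVP throughout. Between B3LYP-D3(BJ)/def2-SVP and ωB97M-V/def2-TZVP this step's barrier moves by +6.7 kcal/mol: from 15.6 kcal/mol to 22.3 kcal/mol. Among the 51 steps of its class computed alike the median move is +6.7 kcal/mol; between +5.7 kcal/mol and +7.8 kcal/mol lie eight of ten: this step lies inside that span. Add the class's median to a barrier at B3LYP-D3(BJ)/def2-SVP: in eight of ten or more of these steps the sum lay within 1.1 kcal/mol of the barrier at ωB97M-V/def2-TZVP; on a next step of the class allow for as much. For this step too the sum came within the allowance: 22.3 kcal/mol, 0.0 kcal/mol from its barrier at ωB97M-V/def2-TZVP; without the median added the miss is 6.7 kcal/mol; this step is one of the 51 steps counted.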